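This case opens with what the drawing itself carries at the reacting atoms: `CC(C)/[CH:9]=[S+:1]/[O-:3].C/[CH:4]=[CH:5]/c1ccoc1>>CC(C)[C@@H:9]1[S:1][O:3][C@H:4](C)[C@H:5]1c1ccoc1`. The sulfine `CC(C)/[CH:9]=[S+:1]/[O-:3]` has an isopropyl group and one hydrogen on C9, and C9 is joined by a double bond to S1. S1 bears a formal positive charge and carries O3, which bears a formal negative charge. The alkene `C/[CH:4]=[CH:5]/c1ccoc1` has a methyl group and one hydrogen on C4, and a furan ring and one hydrogen on C5. The furan is attached through a ring carbon one atom removed from the ring oxygen, and the methyl group and the furan ring are drawn trans across the C5-C4 double bond. As drawn, from left to right, this step is a 1,3-dipolar cycloaddition of a sulfine (a thiocarbonyl oxide) to an alkene.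

Two bonds form in the step as drawn, and each joins the sulfine to the alkene. C9-C5 is the new bond between the carbon bearing the isopropyl group and the carbon bearing the furan ring. O3-C4 is the new bond between the oxygen of the sulfine and the carbon bearing the methyl group. C9-S1 drops to a single bond, and C5-C4 drops to a single bond. S1-O3 is a single bond on both sides of the arrow as drawn, while the formal charges on S1 and O3 are gone from the product.

The product `CC(C)[C@@H:9]1[S:1][O:3][C@H:4](C)[C@H:5]1c1ccoc1` is a saturated five-membered ring made of C9, S1, O3, C4 and C5. Around this ring, C9 neighbours S1 and C5, and C4 neighbours O3 and C5, with sulfur and oxygen bonded to each other. Each substituent stays on its atom: the isopropyl group on C9, the methyl group on C4 and the furan ring on C5. The bonds of the furan ring stand outside the set that changes. The product is drawn with C9, C4 and C5 as stereocentres. At the saddle point the reacting atoms form a ring of five atoms, in the endo arrangement. Endo and exo go by the alkene's methyl group here, and not by its aryl group.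

How far a bond has come means the share that it has made of its change in Wiberg bond order between the path's two ends; energies are electronic, at B3LYP-D3(BJ)/def2-SVP, in the gas phase, counted from the complex of the two partners. This step's barrier is 16.9 kcal/mol and its reaction energy -30.8 kcal/mol. The saddle point has C9-C5 at 2.25 Å (bond order 0.36) and O3-C4 at 2.13 Å (bond order 0.33). On the mean the two forming bonds have come 36% of their way at the saddle point; the 299 steps of its class computed alike show a median of 37%, eight of ten between 33% and 39%: this step lies inside that span. These steps split at their median reaction energy, -30.6 kcal/mol: the more downhill half has its saddle points at a median of 36%, the other half at 38%: in this class the bonds have come less far at the saddle points of the more downhill steps; this step is of the more downhill half. Three classes, computed alike and ordered by their median reaction energies, each with that median and, behind it, the median of how far the bonds have come at its saddle points: a 1,3-dipolar cycloaddition of a diazo compound to an alkyne, 233 steps: -44.0 kcal/mol, 27%; this step's class, 299 steps: -30.6 kcal/mol, 37%; an electrocyclic ring opening of a cyclobutenone to a vinylketene, 632 steps: -1.5 kcal/mol, 59%. A next step of this step's class has 4 points to allow for around the class's median: eight of ten or more of its steps keep within that; less far the more downhill that next step is. Oxidised sulfur needs a larger basis than def2-SVP. With the geometries unchanged, a better level, ωB97M-V/def2-TZVP, gives this step a barrier of 24.5 kcal/mol and a reaction energy of -27.2 kcal/mol. At ωB97M-V/def2-TZVP the median reaction energy for this step's class would be about -27 kcal/mol in place of -30.6 kcal/mol.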